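`[CoH:6]<-1(<-[C-:5]#[O+])(<-[CH:4](CC/C(C)=N/N=C2/N(Cc3ccc(cc3)[N+](=O)[O-])C(=O)CS2)=[CH2:3]1)(<-[P:1](C)(c1ccccc1)C)<-[C-]#[O+]`

Next to the cobalt sit H6 and the side-on alkene of C3 and C4, and this is the catalytic step worth your attention: `[CoH:6]<-1(<-[C-:5]#[O+])(<-[CH:4](CC/C(C)=N/N=C2/N(Cc3ccc(cc3)[N+](=O)[O-])C(=O)CS2)=[CH2:3]1)(<-[P:1](C)(c1ccccc1)C)<-[C-]#[O+]>>[Co:6]([CH2:3][CH2:4]CC/C(C)=N/N=C1\SCC(N1Cc1ccc(cc1)[N+](=O)[O-])=O)(<-[C-]#[O+])(<-[P:1](c1ccccc1)(C)C)<-[C-:5]#[O+]`. The carbon C3 is the terminal one, and C4 carries the chain that leads away to a hydrazone joined to a thiazolidinone ring with a nitrobenzyl group on its nitrogen. In the starting complex Co6 carries dimethylphenylphosphine and two carbon monoxide ligands. In the end drawing C3 is an alkyl carbon bonded to Co6, and the phosphine and the carbonyls remain on the metal. The step is an insertion of an alkene into a cobalt-hydrogen bond that gives the linear alkyl. C4-H6 forms, and Co6-H6 and Co6-C4 pass into an agostic contact. The origin of both energies and geometries is a neural network potential named OrbMol v2; OrbMol v2 approximates ωB97M-V/def2-TZVPD, and a small network trained at that level on similar steps corrected energies and geometries alike. Now look at the geometry around the metal. At the start P1 stands beside H6 on Co6, and at the end it still stands beside H6. At the start the alkene lies across the line from Co6 to H6, so its turn is part of the climb.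

The forecaster saw the structures, the type of step, the method and a remark on the start, and no number. The forecaster judged the metal electron-saturated and reasoned that the alkene had first to turn about its bond to cobalt, bringing C4 into the plane of Co6 and H6. It expected this turn to cost energy, as it gave up the best back-donation from a metal whose carbonyl ligands already competed for that density, and it merged the turn and the hydrogen shift into one climb. It reasoned that hydrogen migration on a metal of this row is usually easy, with a mobile hydride and a fairly weak metal-hydrogen bond. It judged that the electron-rich phosphine held the alkene somewhat more firmly through back-donation and added some crowding, while its methyl groups and phenyl ring could still move aside. The forecaster considered delivery to the substituted carbon sterically tolerable but electronically a little harder than delivery to the terminal carbon. It expected almost no effect from the remote hydrazone, thiazolidinone and nitroaryl parts, apart from small conformational shifts. It pictured the saddle as a tight arrangement of cobalt, hydrogen and carbon, with the hydrogen still largely held by the metal.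

What does the step cost in energy? Gas-phase electronic energy is meant, measured from the starting minimum. The computation returns a barrier of 8.9 kcal/mol. The path started from a single initial conformer. On the barrier the forecaster named 12.5 kcal/mol, which is 3.6 kcal/mol too high. How does the end compare with the start? The end lies at -0.4 kcal/mol against the start, which counts as level. How far does H6 move from cobalt? In the reactant form Co6-H6 is 1.47 Å, at the saddle point 1.50 Å, in the product form 1.76 Å. On Co6-H6 in the transition structure the forecaster offered 1.53 Å, which is 0.03 Å too long. And how does it meet C4? C4-H6 moves from 1.64 Å at the saddle point to 1.17 Å in the product form. The guess of 1.70 Å for C4-H6 at the transition state ended up 0.06 Å too long. What of C4 and its hold on cobalt? At the transition state Co6-C4 comes to 2.14 Å; it is 2.06 Å in the reactant form and 2.24 Å in the product form. The terminal carbon tells the other half of the story. At the saddle point Co6-C3 is 2.06 Å, in the product form 1.95 Å. In the reactant form C4-C3 is 1.40 Å, at the saddle point 1.40 Å, in the product form 1.50 Å. Among the ligands that stay, look at P1 and C5. At the saddle point Co6-P1 stands at 2.19 Å; it is 2.16 Å in the reactant form and 2.23 Å in the product form. In the reactant form Co6-C5 is 1.80 Å, at the saddle point 1.76 Å, in the product form 1.73 Å. At the end H6 and C4 are held by Co6 in an agostic contact that is not drawn. What else belongs in your notes on this step? One arrangement of the ligands was computed. No other reactive group of the molecule was tested. All three points were calculated with paired spins, as a singlet. Electronic energies hold no zero-point energy, while a hydrogen moves in this step. Which carbon ends on cobalt was set by the drawing and not found by the calculation.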